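Let us put the step on the board and read off what has to be made and broken: `CC(=O)N[C:6](/[CH:1]=[CH:4]/CCC[CH:3]=[CH2:8])=[CH2:9]>>CC(=O)N[C:6]1=[CH:1][C@@H:4]2CCC[C@H:3]2[CH2:8][CH2:9]1`. Two bonds have to be made, C4-C3 and C9-C8. No bond breaks outright; what is given up is double-bond character. C4-C1 drops to a single bond, C6-C9 drops to a single bond, and C3-C8 drops to a single bond, while C1-C6 rises to a double bond. Between C4 and C3 runs a chain of three methylene groups, and the amide nitrogen stays on C6. The product, `CC(=O)NC1=C[C@@H]2CCC[C@H]2CC1`, is drawn with a five-membered ring fused to a six-membered ring. As drawn, from left to right, this step is an intramolecular Diels-Alder reaction.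

The saddle point and the minima on both sides were optimised at B3LYP-D3(BJ)/def2-SVP in gas phase, and every other level we take up is a single point on those geometries. At that saddle point the ring fusion is trans. So we have two questions for the board. How high is the barrier to this step, and what is its reaction energy? And how far does each of those numbers differ from one level to the next?

One convention stands in the corner of the board: unless the sentence names something else, read every energy as electronic energy at B3LYP-D3(BJ)/def2-SVP in the gas phase and every barrier as measured from the reactant at its lowest located minimum. We begin with the geometry's own level, where the calculation has a 24.4 kcal/mol barrier in electronic energy above the reactant at its lowest located minimum at B3LYP-D3(BJ)/def2-SVP in the gas phase. Next to it we write a reaction energy of -32.8 kcal/mol in electronic energy between the reactant and the product, each at its lowest located minimum at B3LYP-D3(BJ)/def2-SVP in the gas phase.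

Now we keep the functional and change the basis set, one basis set after the other. The first single point carries a 24.0 kcal/mol barrier in electronic energy above the reactant at its lowest located minimum at B3LYP-D3(BJ)/6-31G(d)//B3LYP-D3(BJ)/def2-SVP in the gas phase. Beside it goes a reaction energy of -33.1 kcal/mol in electronic energy between the reactant and the product, each at its lowest located minimum at B3LYP-D3(BJ)/6-31G(d)//B3LYP-D3(BJ)/def2-SVP in the gas phase. How does that barrier stand against our starting entry? With B3LYP-D3(BJ)/def2-SVP as the reference, B3LYP-D3(BJ)/6-31G(d)//B3LYP-D3(BJ)/def2-SVP moves the barrier, counted from the reactant at its lowest located minimum, by no more than 0.4 kcal/mol, in electronic energy in the gas phase: the two values count as about the same.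

The next basis set brings a 27.0 kcal/mol barrier in electronic energy above the reactant at its lowest located minimum at B3LYP-D3(BJ)/def2-TZVP//B3LYP-D3(BJ)/def2-SVP in the gas phase. For the step as a whole, we note a reaction energy of -26.8 kcal/mol in electronic energy between the reactant and the product, each at its lowest located minimum at B3LYP-D3(BJ)/def2-TZVP//B3LYP-D3(BJ)/def2-SVP in the gas phase. How far is that barrier from where we began? With B3LYP-D3(BJ)/def2-SVP as the reference, B3LYP-D3(BJ)/def2-TZVP//B3LYP-D3(BJ)/def2-SVP gives a barrier, counted from the reactant at its lowest located minimum, that is 2.6 kcal/mol higher, in electronic energy in the gas phase.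

Then we change the functional and keep that last basis set. Here we write down a 23.6 kcal/mol barrier in electronic energy above the reactant at its lowest located minimum at PBE0-D3(BJ)/def2-TZVP//B3LYP-D3(BJ)/def2-SVP in the gas phase. Its partner entry is a reaction energy of -38.9 kcal/mol in electronic energy between the reactant and the product, each at its lowest located minimum at PBE0-D3(BJ)/def2-TZVP//B3LYP-D3(BJ)/def2-SVP in the gas phase. And the distance from our starting entry? With B3LYP-D3(BJ)/def2-SVP as the reference, PBE0-D3(BJ)/def2-TZVP//B3LYP-D3(BJ)/def2-SVP moves the barrier, counted from the reactant at its lowest located minimum, by no more than 0.8 kcal/mol, in electronic energy in the gas phase: the two values count as about the same.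

One more functional remains on that same basis set, and with it the calculation arrives at a 30.7 kcal/mol barrier in electronic energy above the reactant at its lowest located minimum at ωB97X-D/def2-TZVP//B3LYP-D3(BJ)/def2-SVP in the gas phase. The entry for the whole step is a reaction energy of -35.3 kcal/mol in electronic energy between the reactant and the product, each at its lowest located minimum at ωB97X-D/def2-TZVP//B3LYP-D3(BJ)/def2-SVP in the gas phase. What separates this barrier from the one we started with? With B3LYP-D3(BJ)/def2-SVP as the reference, ωB97X-D/def2-TZVP//B3LYP-D3(BJ)/def2-SVP gives a barrier, counted from the reactant at its lowest located minimum, that is 6.3 kcal/mol higher, in electronic energy in the gas phase.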